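Bonds to make and break, read off `C[S:5]c1ccoc1.Fc1ccc([C:4](=[O:7])[O:8][OH:9])cc1>>C[S@:5](c1ccoc1)=[O:9].Fc1ccc([C:4]([OH:7])=[O:8])cc1`: S5-O9 and H9-O7 form, O9-H9 and O9-O8 break. As drawn, from left to right, this step is an oxidation of a sulfide or thiophene at sulfur by a peracid.

The left-hand molecule on the sulfur side is built on a furan ring: five-membered, with one ring oxygen and four ring carbons. S5 is attached to a ring carbon that stands one carbon away from the ring oxygen. Its other substituent is a methyl group. S5 therefore starts with two carbons on it and no oxygen. The other three ring carbons each carry a hydrogen.

The partner is built on a benzene ring with fluorine on one carbon and the peracid group para to it. In that group, C4 is bonded to the ring, double-bonded to O7 and single-bonded to O8. O8 is bonded to O9, and O9 carries H9, the peroxy hydrogen. The chain of the group runs C4, O8, O9, H9, with O7 as the carbonyl oxygen on C4.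

Now the changes, atom by atom. Both bonds at O9 break, O9-O8 and O9-H9, and the new bond at O9 is S5-O9. H9 is bonded to O9 on the left of the arrow and to O7 on the right, through the new bond H9-O7. Within the acid group, C4-O7 drops to a single bond and O8-C4 rises to a double bond. The furan ring, the benzene ring, the methyl group and the fluorine have no bond among the changes.

What is new on the right: a sulfoxide, with S5 bearing the methyl group, the furan carbon and O9, drawn with one definite configuration at S5; and a carboxylic acid, in which O8 is now the carbonyl oxygen and O7 the hydroxyl oxygen.

Both barriers count from the separated molecules, at B3LYP-D3(BJ)/def2-SVP, with geometries and harmonic frequencies of that level, as ideal gases at 298.15 K and 1 atm each; in this class two molecules meet at the saddle point. Added here are the changes in zero-point energy and thermal enthalpy and the entropy term, which is minus the temperature times the change in entropy. The barrier goes from 3.7 kcal/mol in electronic energy to 14.4 kcal/mol in free energy: by +10.7 kcal/mol. Two molecules become one unit at the saddle point, so free motion turns into vibration: the entropy term alone comes to +10.9 kcal/mol. 69 reactions counted for the class: a median correction of +10.5 kcal/mol, four in five between +9.8 kcal/mol and +11.9 kcal/mol; here it lies inside that range. A margin of 1.4 kcal/mol around the electronic barrier plus 10.5 kcal/mol took in at least four in five of these reactions: keep it for a further reaction. For this reaction the sum is 14.2 kcal/mol, the computed barrier 14.4 kcal/mol: a gap of 0.2 kcal/mol, inside the margin.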